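`C[N:2]1[C:3](=O)[CH2:8][C@:7]1(C)c1ccoc1`

Which ring bond has given way further at the transition state, C7-N2 or C8-C3? I start from the drawing: `C[N:2]1[C:3](=O)[CH2:8][C@:7]1(C)c1ccoc1>>C[N:2]=[C:3]=O.C[C:7](c1ccoc1)=[CH2:8]`

As drawn, from left to right, this step is a [2+2] cycloreversion of a beta-lactam to an alkene and an isocyanate.

I commit to the ring first. The drawn lactam ring has four atoms. Going round it, I meet N2, C3, C8 and C7. N2 carries a methyl group. C3 carries the carbonyl oxygen. C8 is a methylene. C7 carries a methyl group and a furan ring, so all the substituents of the carbon framework sit on that one ring atom.

Now the bonds. Two bonds have to break, C8-C3 and C7-N2. No new pair of atoms gets bonded. C8-C7 rises to a double bond. N2-C3 rises to a double bond. That gives me two molecules from one.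

I have several open questions. Do the two bonds break in step, or does one run ahead? Where between reactant and products does the transition state lie? Which atom takes up charge? What does the climb cost, and where does the step end?

I take the lengths first. The ring starts with C8-C3 at 1.54 Å at the reactant end of the path and C7-N2 at 1.48 Å. Next comes C8-C3 at 1.64 Å and C7-N2 at 2.57 Å at the transition state.

I need a measure of progress, so I turn to bond orders. The bond orders are of Wiberg's kind, in the IAO basis and the charges are IAO charges, at B3LYP-D3(BJ)/def2-SVP. The bond order of C8-C3 at the transition state, 0.74, is larger than that of C7-N2, 0.15. I put each bond on its own scale: C8-C3 has covered 21% of the way to its product bond order at the transition state, and C7-N2 has covered 84% of the way to its product bond order. At the transition state, C7-N2 is further along than C8-C3.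

What about the two bonds that gain order? The calculation has C8-C7 with a bond order of 1.16 at the transition state and N2-C3 with a bond order of 1.46.

I place the structure on the path. The two breaking bonds have made 53% of their change in bond order on average, and the saddle point is central.

What moves across the top of the path? The optimised structure has a single imaginary frequency of 119i cm-1, and C7-N2 makes up 75% of the stretching of the two breaking bonds in the imaginary mode.

Which end of the stretching C7-N2 bond takes up charge? I look at N2, with -0.20 e on N2 at the reactant end of the path and then -0.43 e on N2 at the transition state. I look at C7, with 0.14 e on C7 at the reactant end of the path and then 0.19 e on C7 at the transition state.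

Now the climb. The setting, unless another is named: electronic energy, ωB97M-V/def2-TZVP//B3LYP-D3(BJ)/def2-SVP, the gas phase, with a barrier measured from the minimum at the reactant end of the path. For this ring opening the calculation gives a 49.4 kcal/mol barrier in electronic energy above the minimum at the reactant end of the path at ωB97M-V/def2-TZVP//B3LYP-D3(BJ)/def2-SVP in the gas phase.

One question remains: where does the step end? The step ends with a reaction energy that comes to 12.8 kcal/mol in electronic energy between the minima at the two ends of the path at ωB97M-V/def2-TZVP//B3LYP-D3(BJ)/def2-SVP in the gas phase.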